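`C/[CH:6]=[CH:9]/[CH:3]=[CH2:8].N#C[C:4]#[C:1]C#N`

Two bonds have to be made, C8-C4 and C6-C1, and none has to be broken outright, in the reaction `C/[CH:6]=[CH:9]/[CH:3]=[CH2:8].N#C[C:4]#[C:1]C#N>>C[C@H:6]1[CH:9]=[CH:3][CH2:8][C:4](C#N)=[C:1]1C#N`. The step drawn here, read from left to right, is a Diels-Alder reaction with an alkyne as the dienophile.

The diene is an open chain of four carbon atoms, C6, C9, C3 and C8, with the double bonds C6-C9 and C3-C8 joined through the single bond C9-C3. Its two ends differ. C8 is a terminal methylene carbon bearing two hydrogens, whereas C6 bears one hydrogen and a methyl group. The double bond C6-C9 is drawn with that methyl group and C3 on opposite sides. C9 and C3 each bear one hydrogen. In the dienophile, C4 and C1 are joined by a triple bond, and each of them carries one cyano group and no hydrogen.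

The labels pair the ends of the two molecules: the methylene carbon C8 meets C4, and the methyl-bearing carbon C6 meets C1. Four further bonds change order. C3-C9 rises to a double bond. C8-C3 drops to a single bond, and C9-C6 drops to a single bond. C4-C1 drops from a triple to a double bond. At the saddle point the reacting atoms form a ring of six atoms.

The product holds a new six-membered carbon ring, closed by C8-C4 and C6-C1, with its double bonds at C3-C9 and C4-C1. C6 is now a stereocentre, bearing its hydrogen and methyl group, and is drawn with one configuration.

The geometries come from B3LYP-D3(BJ)/def2-SVP; the barriers, electronic energies in the gas phase, count from the separated molecules. The barrier of this step: 17.9 kcal/mol at B3LYP/def2-SVP; 8.7 kcal/mol at B3LYP-D3(BJ)/def2-SVP; the move, -9.2 kcal/mol. Among the 78 steps of its class computed alike the median move is -8.5 kcal/mol; between -9.8 kcal/mol and -7.3 kcal/mol lie eight of ten: this step lies inside that span. The barrier at B3LYP/def2-SVP with the class's median added came within 1.3 kcal/mol of the barrier at B3LYP-D3(BJ)/def2-SVP in eight of ten or more of these steps: allow for as much on a next step of the class. This step's own sum, 9.4 kcal/mol, misses its barrier at B3LYP-D3(BJ)/def2-SVP by 0.7 kcal/mol: within the allowance; without the median added the miss is 9.2 kcal/mol; this step is one of the 78 steps counted.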